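`C/[N+:7]([O-:6])=[CH:1]/C#N.C[N:4]=[CH2:3]`

Notes to self on this one, so I can rebuild it from the structures alone.

Groups next to the reacting atoms: the cyano group sits on C1, the carbon end of the nitrone, and C1 also carries one hydrogen. C1 is doubly bonded to N7. N7 holds a methyl group and O6, with a formal plus charge on N7 and a formal minus charge on O6. In the partner, N4 carries a methyl group and is doubly bonded to C3, a plain methylene end.

As drawn: `C/[N+:7]([O-:6])=[CH:1]/C#N.C[N:4]=[CH2:3]>>C[N:7]1[O:6][N:4](C)[CH2:3][C@H:1]1C#N`

As drawn, from left to right, this step is a 1,3-dipolar cycloaddition of a nitrone to an imine. This way round is one of two ways in which these two partners could add; calculation alone does not settle which way such partners take in an experiment.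

Reading across the arrow, C1-C3 and O6-N4 are the two new bonds. C1-N7 drops to a single bond, and so does C3-N4. The product ring has five atoms: N7, O6, N4, C3 and C1. O6 sits between N7 and N4, so the ring holds an oxygen flanked by two nitrogens. C1 sits between N7 and C3, still with its cyano group and its hydrogen. N4 has three neighbours in the ring product: O6, C3 and its methyl group.

The transition state here is endo: the methyl group on N4 points to the side of N7, the dipole's middle atom.

A convention for these notes: the level is B3LYP-D3(BJ)/def2-SVP in the gas phase, the energies are given in electronic energy and a barrier is counted from the complex of the two partners, unless something else is named. And for the bonds, the charges are IAO charges and the bond orders are of Wiberg's kind, in the IAO basis.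

On the climb, the pairs to watch are C1 with C3 and O6 with N4. The point at 25% of the stretch of the path in which the bonds change has an electronic energy at B3LYP-D3(BJ)/def2-SVP in the gas phase of 17.2 kcal/mol above the complex of the two partners, with 2.32 Å for C1-C3 (bond order 0.15), 2.33 Å for O6-N4 (0.11).

Where does the transition state lie? 55% of the stretch of the path in which the bonds change lies before the transition state.

How high is it? The climb to the saddle point is a barrier of 27.6 kcal/mol at B3LYP-D3(BJ)/def2-SVP in the gas phase, in electronic energy, above the complex of the two partners, with a barrier of 30.5 kcal/mol at ωB97M-V/def2-TZVP//B3LYP-D3(BJ)/def2-SVP in the gas phase, in electronic energy, above the complex of the two partners beside it.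

How far have C1-C3 and O6-N4 changed at the transition state? The two forming bonds have made 50% of their change in bond order at the transition state, on average: by that measure (under 40% early, over 60% late) it is central; where it lies on the way, in per cent of the stretch, is another measure. Along the path the bonds change in one stage.

Then the same four atoms once more, on the product side of the saddle point: C1, C3, O6 and N4. The point at 73% of the stretch of the path in which the bonds change has an electronic energy at B3LYP-D3(BJ)/def2-SVP in the gas phase of 23.2 kcal/mol above the complex of the two partners, with 1.68 Å for C1-C3 (bond order 0.82), 1.95 Å for O6-N4 (0.57).

From the point at 73% of that stretch the energy has 12.0 kcal/mol yet to fall to the minimum at the product end of the path. The step comes with an 11.2 kcal/mol reaction energy at B3LYP-D3(BJ)/def2-SVP in the gas phase, in electronic energy, between the minima at the two ends of the path.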